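We start with what is on the board: `[CH2:4]=[O+:6][O-:1].CC(=O)O[CH:3]=[C:9](C)C>>CC(=O)O[C@@H:3]1[CH2:4][O:6][O:1][C:9]1(C)C` for the acetoxy member and `[CH2:4]=[O+:6][O-:1].C[C:9](C)=[CH:3]C=O>>C[C:9]1(C)[O:1][O:6][CH2:4][C@@H:3]1C=O` for the formyl member. The partner `[CH2:4]=[O+:6][O-:1]` is the same in both, and it brings C4 at one end and O1 at the other. The alkene is `CC(=O)O[CH:3]=[C:9](C)C` in the one case and `C[C:9](C)=[CH:3]C=O` in the other. C9 carries two methyl groups in both members, and C3 carries one hydrogen and the group we change. That group sits directly on an atom that gains a bond. Two bonds form, C4-C3 and O1-C9, and C3-C9 and C4-O6 each drop to a single bond. Each product is a five-membered ring with an oxygen-oxygen bond.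

What would one expect from these drawings alone? The forecaster reasoned that C4 would act as the electrophilic end of the dipole and O1 as the nucleophilic end. The forecaster expected C9 to be the electron-poor site in the formyl member and the pairing to be matched. In the acetoxy member it expected electron density to be pushed onto C9 and the orientation to be mismatched. The forecaster concluded that the formyl member would have the lower barrier, and it expected a clear gap between the two.

Barriers are counted from the separated molecules; unless something else is named they are given in electronic energy, in the gas phase, at ωB97M-V/def2-TZVP//B3LYP-D3(BJ)/def2-SVP. The blind forecast that the formyl member would have the lower barrier holds: the barrier in electronic energy above the separated molecules at ωB97M-V/def2-TZVP//B3LYP-D3(BJ)/def2-SVP in the gas phase for the formyl member, -6.5 kcal/mol, is lower than that for the acetoxy member, -4.8 kcal/mol. On the size of the gap, the blind forecast of 2.0 kcal/mol for the gap by which the formyl member would lie below the other, both barriers taken in electronic energy above the separated molecules at ωB97M-V/def2-TZVP//B3LYP-D3(BJ)/def2-SVP in the gas phase, came out 0.3 kcal/mol too large, which counts as a hit. Set side by side, the barrier in electronic energy above the separated molecules at ωB97M-V/def2-TZVP//B3LYP-D3(BJ)/def2-SVP in the gas phase of the acetoxy member lies 1.7 kcal/mol above that of the formyl member. For comparison, the barrier in electronic energy above the separated molecules at B3LYP-D3(BJ)/def2-SVP in the gas phase for the formyl member, -7.8 kcal/mol, and that for the acetoxy member, -7.8 kcal/mol, are about the same.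

Now we turn to the transition states and begin with C4-C3, the bond at the atom we changed. C4-C3 at the transition state of the acetoxy member, 2.40 Å, is shorter than that bond at the transition state of the formyl member, 2.51 Å. On the other side of the ring stands O1-C9. O1-C9 at the transition state of the acetoxy member, 2.44 Å, is longer than that bond at the transition state of the formyl member, 2.40 Å.

How far have these two bonds come? The bond orders are of Wiberg's kind, in the IAO basis, at B3LYP-D3(BJ)/def2-SVP. The mean share of their change in bond order that the two forming bonds have made at the transition state of the formyl member, 16%, and that at the transition state of the acetoxy member, 19%, are about the same, and the transition state is early in both members. Taking each member in turn, at the transition state of the formyl member, O1-C9 and C4-C3 are about equally far along, and C4-C3 and O1-C9 are about equally far along at the transition state of the acetoxy member. How evenly do the bonds change? The synchronicity at the transition state of the acetoxy member, 0.88, is smaller than that at the transition state of the formyl member, 0.98.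

Where does the step end, once the ring has closed? The reaction energy in electronic energy between the separate, relaxed molecules of the two sides at ωB97M-V/def2-TZVP//B3LYP-D3(BJ)/def2-SVP in the gas phase for the acetoxy member, -74.0 kcal/mol, is lower than that for the formyl member, -69.8 kcal/mol.

Does the C4-C3 distance go along with the barrier here?

In this pair the lower barrier in electronic energy above the separated molecules at ωB97M-V/def2-TZVP//B3LYP-D3(BJ)/def2-SVP in the gas phase goes with the longer C4-C3 distance at the transition state.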